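The trifluoromethyl member: `Clc1ccc(/[CH:8]=[S+:9]/[O-:5])cc1.FC(F)(F)[C:2]#[CH:7]>>FC(F)(F)[C:2]1=[CH:7][C@H:8](c2ccc(Cl)cc2)[S:9][O:5]1`. The methyl member: `Clc1ccc(/[CH:8]=[S+:9]/[O-:5])cc1.C[C:2]#[CH:7]>>C[C:2]1=[CH:7][C@H:8](c2ccc(Cl)cc2)[S:9][O:5]1`. Read from left to right, both reactions drawn here are of one class: each is a 1,3-dipolar cycloaddition of a sulfine (a thiocarbonyl oxide) to an alkyne. One group separates the two structures: the trifluoromethyl member has a trifluoromethyl group on C2 of the alkyne, and the methyl member has a methyl group there. The sulfine is shared by both reactions. Its C8 bears one hydrogen and a para-chlorophenyl ring and is doubly bonded to S9, and S9 bears O5, with a formal positive charge on S9 and a formal negative charge on O5. The alkyne is terminal in both: C7 bears one hydrogen and is triply bonded to C2. Two bonds form in each reaction, C8-C7 and O5-C2, and no bond is drawn as broken; the sulfine adds across the alkyne through its two ends, C8 and O5. C8-S9 drops to a single bond, and C7-C2 drops to a double bond. The changed group therefore stands directly on an atom that gains a bond, while the carbon of the group itself forms no new bond. Each product is a neutral five-membered ring of O5, S9, C8, C7 and C2, with a carbon-carbon double bond between C7 and C2. In that ring C8 is a stereocentre bearing its hydrogen and the aryl ring, drawn with one configuration. No structure is optimised anew for the other kind of energy: geometries and harmonic frequencies are those of B3LYP-D3(BJ)/def2-SVP; all barriers here come from one level, B3LYP-D3(BJ)/def2-SVP, in the gas phase; two barriers that lie 1.0 kcal/mol or less apart count as too close to call; the two barriers have one kind of zero: the separated molecules; 298.15 K and 1 atm, ideal gas, are the conditions of the free energies; from two separated molecules a barrier in free energy also counts the free motion that is lost when the two move as one at the saddle point, which the electronic energy leaves out. In electronic energy one finds a barrier of 8.3 kcal/mol for the trifluoromethyl member and of 9.6 kcal/mol for the methyl member: the trifluoromethyl member has the lower one, by 1.3 kcal/mol. The barriers in free energy are 21.5 kcal/mol for the trifluoromethyl member and 22.6 kcal/mol for the methyl member, a gap of 1.1 kcal/mol with the trifluoromethyl member as the lower. The trifluoromethyl member's barrier moves by +13.2 kcal/mol from electronic energy to free energy, the methyl member's by +13.0 kcal/mol; the gap between the two, counted as the methyl member's barrier less the trifluoromethyl member's, changes from +1.3 kcal/mol to +1.1 kcal/mol, by 0.2 kcal/mol. Over 562 counted pairs, made of 457 reactions of this class, a single barrier moves by a median of 13.5 kcal/mol, the gap of a pair by a median of 0.4 kcal/mol, signs left aside; eight of ten gaps keep within 0.7 kcal/mol; the order that is called in electronic energy, in 276 pairs, stands in free energy in 221, is turned round in none and is too close to call in 55; this pair is among those counted. If a further pair of this class is in question, the gap in electronic energy carries over to free energy as it is, within 0.7 kcal/mol in eight cases of ten; a barrier by itself moves by 13.5 kcal/mol in the median, at least twice as far as a gap (0.4 kcal/mol); the 0.7 kcal/mol comes from the spread of the gaps' moves and holds nothing of the error of the harmonic treatment. The gap of this pair moves by 0.2 kcal/mol, which lies within the 0.7 kcal/mol of eight in ten; and the order stands: the lower barrier is the trifluoromethyl member's in electronic energy and in free energy.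

How often such an estimate holds was counted on some computed cases of the class; for further cases it may hold less often.

Oxidised sulfur needs a larger basis than def2-SVP. Outside that comparison, on the same geometries, the more reliable ωB97M-V/def2-TZVP gives electronic barriers of 17.0 kcal/mol for the trifluoromethyl member and 18.3 kcal/mol for the methyl member.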